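`CC(C)(C1CC1)[c:5]1[n:1][s:9][c:7](=O)[o:8]1>>CC(C)(C1CC1)[C:5]#[N+:1][S-:9].O=[C:7]=[O:8]`

`CCC(=O)C(C)(C)[c:5]1[n:1][s:9][c:7](=O)[o:8]1>>CCC(=O)C(C)(C)[C:5]#[N+:1][S-:9].O=[C:7]=[O:8]`

Taken from left to right as drawn, each of the two reactions is a loss of carbon dioxide from a 1,3,4-oxathiazol-2-one to a nitrile sulfide.

The single change between the two structures is one group: the cyclopropyl member carries a cyclopropyl ring, the propanoyl member a propanoyl group joined through its carbonyl carbon. In each member this group stands on the carbon next to C5, on both sides of the reaction, and C5 is an atom whose bonds change. The left-hand side of each reaction is one molecule, built around a five-membered ring of C5, N1, S9, C7 and O8, with a carbonyl oxygen outside the ring on C7. The right-hand side holds two molecules: an open chain of C5, N1 and S9, with a positive formal charge on N1 and a negative one on S9, and carbon dioxide, which contains C7 and O8. Two bonds break in both reactions, C5-O8 and S9-C7, and the five-membered ring is gone. The right-hand side has a triple bond between C5 and N1, where the ring has a double bond. C7-O8 rises to a double bond. Both pairs of atoms are already joined on the left-hand side.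

Neither the kind of energy nor the medium changes: each number is an electronic reaction energy in the gas phase; both reaction energies are defined alike: the difference between the separate, relaxed molecules of the two sides, with the left-hand side subtracted; the four numbers rest on the structures optimised at B3LYP-D3(BJ)/def2-SVP; lower means more negative or less positive, and a lower member is named only where the two differ by more than 1.0 kcal/mol.

The cyclopropyl member has a reaction energy of 14.8 kcal/mol at B3LYP-D3(BJ)/def2-SVP, the propanoyl member one of 16.4 kcal/mol: the cyclopropyl member is lower in reaction energy by 1.6 kcal/mol.

At ωB97M-V/def2-TZVP the cyclopropyl member shows a reaction energy of 20.0 kcal/mol, the propanoyl member one of 22.1 kcal/mol; the two differ by 2.1 kcal/mol, with the cyclopropyl member the lower.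

Subtracting the cyclopropyl member's reaction energy from the propanoyl member's gives the energy of a formal exchange: the propanoyl member's reaction forwards, the cyclopropyl member's backwards.

Between B3LYP-D3(BJ)/def2-SVP and ωB97M-V/def2-TZVP the shifts in reaction energy are +5.2 kcal/mol for the cyclopropyl member, +5.7 kcal/mol for the propanoyl member; that takes the difference from +1.6 kcal/mol to +2.1 kcal/mol: a change of 0.5 kcal/mol.

The count for this class covers 189 pairs built from 157 reactions: a reaction energy shifts by 7.4 kcal/mol in the median, a difference by 0.3 kcal/mol (sizes only); eight in ten differences change by 0.7 kcal/mol at most; of 50 pairs with a lower member at B3LYP-D3(BJ)/def2-SVP, that member is still the lower at ωB97M-V/def2-TZVP in 40, the other one in none, and the call is too close in 10; this pair is one of the pairs counted for the class.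

If a pair is a new one of this class, carry the difference at B3LYP-D3(BJ)/def2-SVP over unchanged; eight times out of ten the difference at ωB97M-V/def2-TZVP lies within 0.7 kcal/mol of that; of the 50 ranked pairs the ranking survives in 40; single reaction energies are shifted at least twice as much, 7.4 kcal/mol against 0.3 kcal/mol in the median; the 0.7 kcal/mol reflects how the differences scatter, not how accurate either level is.

This pair's own difference changes by 0.5 kcal/mol between the two settings, within the rule's 0.7 kcal/mol; the cyclopropyl member stays the lower member, at B3LYP-D3(BJ)/def2-SVP and at ωB97M-V/def2-TZVP.

How often such an estimate holds was counted on some computed cases of the class; for further cases it may hold less often.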